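In `COC(OC)c1ccc(-[c:4]2[n:1][n:8][n:3](C)[n:9]2)o1>>COC(OC)c1ccc([C:4]#[N+:9][N-:3]C)o1.[N:1]#[N:8]` no bond has to be made between atoms that were apart, and two have to be broken: C4-N1 and N3-N8. The reactant is a neutral molecule built from two five-membered rings joined by a single bond. One ring is a tetrazole, with four nitrogen atoms and one carbon; the other is a furan, with four carbons and one oxygen. Round the tetrazole the atoms run C4, N1, N8, N3, N9 and back to C4. N3 carries a methyl group and has N8 and N9 as its ring neighbours. C4 carries the furan ring, attached through a furan carbon next to the oxygen. The other carbon next to that oxygen carries a dimethoxymethyl group, a carbon with two methoxy groups and one hydrogen. When the two bonds break, N1 and N8 leave the ring as dinitrogen, and N8-N1 rises to a triple bond. The open chain left on the furan is new: C4-N9 rises to a triple bond, N9 bears a formal positive charge, and N3 bears the methyl group and a formal negative charge. Of this reaction's class 48 reactions are computed by us and summarised on a card (the numbers of one class's reactions, counted together); each is, as drawn, a loss of dinitrogen from a 2-substituted tetrazole to a nitrile imine; without exception they start from a 2-methyltetrazole whose position 5 bears a furan-2-yl ring with a group at its own position 5. Electronic energies throughout, at ωB97M-V/def2-TZVP//B3LYP-D3(BJ)/def2-SVP in the gas phase; barriers are measured from the minimum at the reactant end of the path. 51.4 kcal/mol is the card's median barrier, and 50.6 kcal/mol to 52.1 kcal/mol holds eight of ten of its barriers. Estimating each member by the median of all the others gives a mean absolute error of 0.5 kcal/mol, and 100% of the members come out within two kcal/mol. For this reaction, left out of the count, the card says 51.4 kcal/mol. The calculation on this reaction itself puts the barrier at 51.1 kcal/mol. Against the card's middle eight tenths this barrier lies inside the span. The estimate stands 0.3 kcal/mol too high, which is smaller than the 0.5 kcal/mol that the card errs by on the mean. At the saddle point, C4-N1 measures 1.80 Å to 1.81 Å in eight of ten of the card's reactions, 1.81 Å by the card's estimate and 1.81 Å in the calculation; N3-N8 measures 2.07 Å to 2.13 Å in eight of ten of the card's reactions, 2.10 Å by the card's estimate and 2.09 Å in the calculation.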